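`CC(C)(C)[C@H:4]([CH2:7][N+](=O)[O-])[O:2][CH:5]=[O:1]>>CC(C)(C)/[CH:4]=[CH:7]/[N+](=O)[O-].[O:2]=[CH:5][OH:1]`

`O=[N+]([O-])[CH2:7][C@@H:4](C(F)(F)F)[O:2][CH:5]=[O:1]>>[OH:1][CH:5]=[O:2].O=[N+]([O-])/[CH:7]=[CH:4]/C(F)(F)F`

The pair shown is made of two reactions of a single class: each time, from left to right as drawn, an ester pyrolysis (syn elimination of an acid from a carboxylic or carbonic ester).

The tert-butyl member and the trifluoromethyl member share one reacting frame. On the left-hand side of each stands a single molecule, a formate ester: C4 carries the ester oxygen O2, O2 is joined to the formyl carbon C5, C5 is double-bonded to O1, and the neighbouring carbon C7 carries the nitro group and the hydrogen H7. On the right-hand side of each stand two molecules, a nitroalkene and formic acid. The new bond is H7-O1, while H7-C7 and C4-O2 are lost. C7-C4 rises to a double bond, O2-C5 rises to a double bond, and C5-O1 drops to a single bond. The one group that is changed is the substituent on C4: tert-butyl in the tert-butyl member, trifluoromethyl in the trifluoromethyl member. On the left-hand side it sits on C4, an atom whose bonds change, and C4 links it to O2 and C7. On the right-hand side it sits on the same atom, now a carbon of the double bond, with C7 next to it; formic acid carries no part of it.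

Which member has the lower, that is the more negative, reaction energy is said only for differences above 1.0 kcal/mol; what is compared throughout is the electronic reaction energy in the gas phase; the four numbers rest on the structures optimised at B3LYP-D3(BJ)/def2-SVP; either member's reaction energy is a difference between the separate, relaxed molecules of the two sides: right-hand side less left-hand side.

The tert-butyl member's reaction energy at B3LYP-D3(BJ)/def2-SVP amounts to 17.9 kcal/mol, the trifluoromethyl member's to 21.3 kcal/mol; the tert-butyl member's reaction energy is the lower of the two, by 3.4 kcal/mol.

At ωB97M-V/def2-TZVP the reaction energy of the tert-butyl member is 15.9 kcal/mol and that of the trifluoromethyl member 19.2 kcal/mol; the two differ by 3.3 kcal/mol, with the tert-butyl member the lower.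

Subtracting the tert-butyl member's reaction energy from the trifluoromethyl member's gives the energy of a formal exchange: the trifluoromethyl member's reaction forwards, the tert-butyl member's backwards.

The step from B3LYP-D3(BJ)/def2-SVP to ωB97M-V/def2-TZVP changes the reaction energy of the tert-butyl member by -2.0 kcal/mol and that of the trifluoromethyl member by -2.1 kcal/mol; that takes the difference from +3.4 kcal/mol to +3.3 kcal/mol: a change of 0.1 kcal/mol.

The count for this class covers 202 pairs built from 216 reactions: the median sizes are 1.5 kcal/mol for the shift of a reaction energy and 0.7 kcal/mol for the change of a difference; in eight pairs out of ten the change stays at 1.9 kcal/mol or less; a lower member can be named at B3LYP-D3(BJ)/def2-SVP in 128 pairs: at ωB97M-V/def2-TZVP the same member is lower in 105, the other in none, and the call is too close in 23; this pair is one of the pairs counted for the class.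

For a pair of the class that was not counted, estimate the difference at ωB97M-V/def2-TZVP by the one at B3LYP-D3(BJ)/def2-SVP; eight times out of ten the two lie within 1.9 kcal/mol; the ranking is kept in 105 of 128 ranked pairs; single reaction energies are shifted at least twice as much, 1.5 kcal/mol against 0.7 kcal/mol in the median; the accuracy of either level is not what these counts test.

This pair's own difference changes by 0.1 kcal/mol between the two settings, within the rule's 1.9 kcal/mol; and the tert-butyl member keeps the lower reaction energy from B3LYP-D3(BJ)/def2-SVP to ωB97M-V/def2-TZVP.

How often such an estimate holds was counted on some computed cases of the class; for further cases it may hold less often.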